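What becomes of the barrier of the hydrogen transfer `CCC/[C:8](=[C:1](\C)[CH-:4][N+:2](C)=[CH2:10])[CH3:6]>>CCC[C:8](/[C:1](C)=[CH:4]\[N:2](C)[CH3:10])=[CH2:6]` when the propyl group on C8 gives way to a methoxy group? In the propyl member `[CH2:10]=[N+:2](C)[CH-:4]/[C:1](C)=[C:8](\[CH3:6])CCC`, C8 carries the propyl group, the methyl carbon C6 and a double bond to C1. C1 is joined to C4, and C4 to N2, which bears a double bond to the methylene end C10; C4 has a formal negative charge and N2 a formal positive one. H6 leaves C6 and ends on C10. The methoxy member `[CH2:10]=[N+:2](C)[CH-:4]/[C:1](C)=[C:8](\[CH3:6])OC` is the same molecule apart from the group on C8.

C8 stands on neither the forming nor the breaking bond. It is the neighbour of C6, the carbon that gives up H6, whereas C10 lies at the other end of the chain, through C1, C4 and N2. Does a group placed there touch the barrier? Does it touch the bond at C6, the bond at C10, or neither? And where does the step end?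

Here the level is ωB97M-V/def2-TZVP//B3LYP-D3(BJ)/def2-SVP in the gas phase, energies are told in electronic energy and a barrier is measured from the minimum at the reactant end of the path, save where something else is named. In the calculation, from the propyl member to the methoxy member the barrier in electronic energy above the minimum at the reactant end of the path at ωB97M-V/def2-TZVP//B3LYP-D3(BJ)/def2-SVP in the gas phase goes down by 1.9 kcal/mol, from 6.7 kcal/mol to 4.8 kcal/mol.

The transition state of each member comes next. By bond order is meant the Wiberg bond order in the IAO basis, at B3LYP-D3(BJ)/def2-SVP. Along the path, the transition state is early in both members. The bond to ask about is H6-C6, at the carbon next to the varied group. The two members are about the same in the H6-C6 distance, the share of its change in bond order that H6-C10 has made and the share of its change in bond order that H6-C6 has made, all at the transition state. The optimised structures then put both bonds in numbers, with lengths of 1.54 Å for H6-C10 and 1.27 Å for H6-C6 at the transition state of the propyl member and lengths of 1.57 Å for H6-C10 and 1.26 Å for H6-C6 at the transition state of the methoxy member. Which of the two bonds has come further in each member? H6-C6 and H6-C10 are about equally far along at the transition state of the propyl member, and H6-C6 and H6-C10 are about equally far along at the transition state of the methoxy member.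

In the products `[CH2:6]=[C:8](CCC)/[C:1](C)=[CH:4]\[N:2](C)[CH3:10]` and `[CH2:6]=[C:8](OC)/[C:1](C)=[CH:4]\[N:2](C)[CH3:10]`, C6-C8 rises to a double bond, C8-C1 drops to a single bond, C1-C4 rises to a double bond and N2-C10 drops to a single bond. For the end of the step, the reaction energy in electronic energy between the minima at the two ends of the path at ωB97M-V/def2-TZVP//B3LYP-D3(BJ)/def2-SVP in the gas phase for the propyl member, -26.5 kcal/mol, is higher than that for the methoxy member, -30.5 kcal/mol.

A second pair of barriers remains. The propyl member has a barrier for the propyl member of 3.3 kcal/mol in electronic energy above the minimum at the reactant end of the path at B3LYP-D3(BJ)/def2-SVP in the gas phase. The methoxy member has a barrier for the methoxy member of 2.0 kcal/mol in electronic energy above the minimum at the reactant end of the path at B3LYP-D3(BJ)/def2-SVP in the gas phase.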